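Which bonds have to be made and broken in `O=c1o[cH:7][c:6](C(F)(F)F)[cH:4][cH:5]1.CC(=O)[C:9]#[CH:1]>>CC(=O)[C:9]1=[CH:1][C@H:7]2OC(=O)[C@@H:5]1[CH:4]=[C:6]2C(F)(F)F`?

The step drawn here, read from left to right, is a Diels-Alder reaction of a 2-pyrone with an alkyne.

Two bonds form, C5-C9 and C7-C1, and no atom loses a bonded partner. On the left stands the pyrone `O=c1[cH:5][cH:4][c:6](C(F)(F)F)[cH:7]o1`, a six-membered ring with one oxygen atom in it and a carbonyl group on the carbon beside that oxygen. C5 is the ring carbon bonded to that carbonyl carbon and bears one hydrogen. C7 is the ring carbon bonded to the ring oxygen and also bears one hydrogen. C6, next to C7, bears the trifluoromethyl group, and C4, between C6 and C5, bears one hydrogen. Its partner is the alkyne `[CH:1]#[C:9]C(C)=O`, in which C1 is the terminal carbon with one hydrogen and C9 bears the acetyl group. C5-C9 joins the ring carbon at the carbonyl end of the pyrone to the alkyne carbon with the acetyl group, and C7-C1 joins the ring carbon at the oxygen end to the terminal alkyne carbon. C9-C1, a triple bond on the left, stands as a double bond on the right. In the pyrone written with localised double bonds, C6-C7 drops to a single bond, C5-C4 drops to a single bond, and C4-C6 rises to a double bond. The product `CC(=O)[C:9]1=[CH:1][C@H:7]2OC(=O)[C@@H:5]1[CH:4]=[C:6]2C(F)(F)F` is a bicyclic lactone with C5 and C7 as bridgeheads, both drawn as stereocentres. Three bridges of two atoms run between them: C9 and C1, C4 and C6, and the carbonyl carbon with the ring oxygen.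

Reaction energies are differences between the separate, relaxed molecules of the two sides; the energies are electronic, in the gas phase; both levels are run on one set of geometries, from B3LYP-D3(BJ)/def2-SVP. The reaction energy of this step is -43.7 kcal/mol at B3LYP-D3(BJ)/def2-SVP, -36.4 kcal/mol at B3LYP-D3(BJ)/def2-TZVP, a shift of +7.3 kcal/mol. Among the 389 steps counted for this class, shifts run from +6.3 kcal/mol to +8.0 kcal/mol in eight cases of ten, with a median of +7.0 kcal/mol; among those counted, this step lies inside that span. For a further step in this class, the estimate of the reaction energy at B3LYP-D3(BJ)/def2-TZVP is the value at B3LYP-D3(BJ)/def2-SVP plus 7.0 kcal/mol, allowing 1.0 kcal/mol, as far as that span reaches from the median; what the margin covers is the shift's spread among the counted steps, not the error of either level. On this step: -43.7 kcal/mol plus 7.0 kcal/mol gives -36.7 kcal/mol, against -36.4 kcal/mol at B3LYP-D3(BJ)/def2-TZVP, 0.3 kcal/mol away, inside the margin. With the geometries unchanged, a better level, ωB97M-V/def2-TZVP, gives this step a reaction energy of -44.9 kcal/mol.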